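`Clc1ccc([N:1]=[N+:5]=[N-:3])cc1.N#C[C:6](C#N)=[CH2:7]>>N#C[C:6]1(C#N)[N:3]=[N:5][N:1](c2ccc(Cl)cc2)[CH2:7]1`

`C[Si](C)(C)[N:1]=[N+:5]=[N-:3].N#C[C:6](C#N)=[CH2:7]>>C[Si](C)(C)[N:1]1[N:5]=[N:3][C:6](C#N)(C#N)[CH2:7]1`

The pair shown is made of two reactions of a single class: each time, from left to right as drawn, a 1,3-dipolar cycloaddition of an azide to an alkene.

Both reactions share one partner, the alkene `[CH2:7]=[C:6](C#N)C#N`, in which C6 carries two cyano groups and is doubly bonded to the methylene carbon C7. Both also share the chain of three azide nitrogens, running N1, N5, N3 from the substituted end, with formal charges on N5 and N3. The left-hand side of each reaction consists of two separate molecules, an azide and this alkene. The right-hand side is one molecule, with a ring of five atoms, N1, N5, N3, C6 and C7, and the formal charges are gone. The right-hand side has two bonds that the left-hand side lacks: N1-C7 and N3-C6. C7-C6 drops to a single bond. Of the two double bonds drawn along the azide chain, the one between N3 and N5 remains on the right-hand side; the one between N1 and N5 is gone, and a single bond stands in its place. The one group changed is the substituent on N1. In the 4-chlorophenyl member, N1 is bonded to a carbon of the benzene ring; in the trimethylsilyl member, it is bonded to silicon. On both sides of each reaction the group stands directly on N1, an atom whose bonds change. The chlorine of the 4-chlorophenyl member lies further off, across the ring.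

Both reaction energies are defined alike: the difference between the separate, relaxed molecules of the two sides, with the left-hand side subtracted; only the level changes; the reaction energies stay electronic and in the gas phase; a difference of 1.0 kcal/mol or less is too close to call; above that, the lower reaction energy is the more negative or less positive one; the structures of reactants and products were optimised once, at B3LYP-D3(BJ)/def2-SVP, and both levels use them.

The reaction energies at M06-2X/def2-TZVP are -16.5 kcal/mol (the 4-chlorophenyl member) and -12.4 kcal/mol (the trimethylsilyl member); the 4-chlorophenyl member's reaction energy is the lower of the two, by 4.1 kcal/mol.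

At ωB97M-V/def2-TZVP the reaction energy of the 4-chlorophenyl member is -20.2 kcal/mol and that of the trimethylsilyl member -16.3 kcal/mol, so that the 4-chlorophenyl member lies 3.9 kcal/mol lower.

Run the trimethylsilyl member's reaction forwards and the 4-chlorophenyl member's backwards, on paper: the energy of that exchange is the trimethylsilyl member's reaction energy less the 4-chlorophenyl member's.

The shifts from M06-2X/def2-TZVP to ωB97M-V/def2-TZVP are -3.7 kcal/mol (the 4-chlorophenyl member) and -3.9 kcal/mol (the trimethylsilyl member); with its sign, the difference is +4.1 kcal/mol before and +3.9 kcal/mol after the change, 0.2 kcal/mol apart.

The count for this class covers 837 pairs built from 758 reactions: the median sizes are 3.3 kcal/mol for the shift of a reaction energy and 0.2 kcal/mol for the change of a difference; in eight pairs out of ten the change stays at 0.4 kcal/mol or less; for the 538 pairs that can be ranked at M06-2X/def2-TZVP, the ranking at ωB97M-V/def2-TZVP is the same in 514, reversed in none and too close to call in 24; this pair is one of the pairs counted for the class.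

If a pair is a new one of this class, the difference at M06-2X/def2-TZVP is kept as the estimate at ωB97M-V/def2-TZVP, with 0.4 kcal/mol either way covering eight cases out of ten; of the 538 ranked pairs the ranking survives in 514; single reaction energies are shifted at least twice as much, 3.3 kcal/mol against 0.2 kcal/mol in the median; what is measured is the change of level, not the error of either level.

Held against that rule, this pair's difference changes by 0.2 kcal/mol, within the rule's 0.4 kcal/mol; at M06-2X/def2-TZVP as at ωB97M-V/def2-TZVP, the lower reaction energy belongs to the 4-chlorophenyl member.

How often such an estimate holds was counted on some computed cases of the class; for further cases it may hold less often.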